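`CC[C:7](C)=[N+:9]=[N-:6].CCO[C:5]#[CH:3]`

Which bonds have to be made and broken among C7, N9, N6, C5 and C3 in the step `CC[C:7](C)=[N+:9]=[N-:6].CCO[C:5]#[CH:3]>>CCO[C:5]1=[CH:3][C@@:7](C)(CC)[N:9]=[N:6]1`?

The step drawn here, read from left to right, is a 1,3-dipolar cycloaddition of a diazo compound to an alkyne.

Two bonds have to be made, C7-C3 and N6-C5, and both are new on the product side. Nothing has to be broken outright: no two atoms bonded on the left stand unbonded on the right. The diazo compound `CC[C:7](C)=[N+:9]=[N-:6]` has the chain C7, N9, N6, with C7 double-bonded to N9 and N9 double-bonded to N6; N9 carries the formal positive charge and N6 the formal negative one. C7 bears a methyl group and an ethyl group. In the alkyne `[CH:3]#[C:5]OCC`, C5 and C3 share a triple bond; C5 bears the oxygen of an ethoxy group and C3 a hydrogen. On the right stands one molecule, `CCO[C:5]1=[CH:3][C@@:7](C)(CC)[N:9]=[N:6]1`, a neutral five-membered ring running C7, N9, N6, C5, C3 and back to C7. In it C7-N9 drops to a single bond, and C3-C5 is a double bond where the left side has a triple bond. C7 has four different neighbours in the product, methyl, ethyl, N9 and C3, and is drawn with one defined configuration.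

Electronic energies in the gas phase are used throughout; both levels are run on one set of geometries, from B3LYP-D3(BJ)/def2-SVP; a reaction energy is the difference between the separate, relaxed molecules of the two sides. From B3LYP-D3(BJ)/def2-SVP to B3LYP-D3(BJ)/def2-TZVP this step's reaction energy goes from -65.9 kcal/mol to -60.3 kcal/mol: the reaction energy shifts by +5.6 kcal/mol. Within the class, over 479 counted steps, the shift has a median of +5.4 kcal/mol, eight of ten from +4.5 kcal/mol to +7.5 kcal/mol; this step, one of those counted, lies inside that span. Given a further step of the class, the estimate of the reaction energy at B3LYP-D3(BJ)/def2-TZVP is the value at B3LYP-D3(BJ)/def2-SVP plus 5.4 kcal/mol, give or take 2.1 kcal/mol (how far that span reaches from its median); that margin is on the change of level alone. This step by the rule: -65.9 kcal/mol plus 5.4 kcal/mol comes to -60.5 kcal/mol, where B3LYP-D3(BJ)/def2-TZVP gives -60.3 kcal/mol, a gap of 0.2 kcal/mol, inside the margin. This step's reaction energy is better taken from ωB97M-V/def2-TZVP, which on the same geometries gives -69.2 kcal/mol.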